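I begin with what the forecaster thought on seeing `N#CC[C:2]1=[C:1](Cl)[CH2:6][S:3](=O)(=O)[CH2:9]1>>N#CC[C:2]([C:1](Cl)=[CH2:6])=[CH2:9].O=[S:3]=O`: the two carbon-sulfur bonds should go in one concerted event. As drawn, from left to right, this step is a cheletropic loss of sulfur dioxide from a 3-sulfolene to a diene.

I read the drawing myself. The reactant is a five-membered ring. Its atoms run S3, C6, C1, C2, C9 and back to S3. S3 carries two oxygens. C1 carries a chlorine. C2 carries a cyanomethyl group. C1 and C2 share the ring double bond. C6 and C9 are methylene carbons. Two bonds break: C6-S3 and C9-S3. C6-C1 rises to a double bond. C2-C9 rises to a double bond. C1-C2 drops to a single bond. Sulfur dioxide leaves, and a diene remains with the chlorine on C1 and the cyanomethyl group on C2. I commit to that bookkeeping.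

My next question is the height of the climb. The forecaster judged that neither the chlorine nor the cyanomethyl group should be strongly conjugated with the bonds being broken. It reasoned that both groups should give the forming diene a slight stabilisation. The forecaster concluded that the barrier should sit only slightly under that of the unsubstituted parent.

Then the shape of the saddle point. The forecaster reasoned that the two breaking bonds should behave alike and stretch by nearly the same amount. It reasoned, probably mistakenly, that the chlorine on C1 should favour C6 slightly as an incipient allylic terminus (the chlorine in fact sits on the middle carbon of C6's allyl unit, and on an end of C9's). So C6-S3 was thought to be marginally longer than C9-S3.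

One question remains, the position of the saddle point on the path. The forecaster argued that the step should cost electronic energy. It argued that substantial bond stretching should be needed before the diene conjugation develops. The forecaster concluded that the transition state should be late, past the midpoint.

That is the forecast. I turn to the calculation and walk the path. The path runs in one stage.

I take C6-S3 now. The optimised structures have C6-S3 measuring 1.84 Å at the reactant end of the path and C6-S3 measuring 2.23 Å at the transition state. The forecast of 2.42 Å for C6-S3 is 0.19 Å longer than the calculated value.

Its partner on the other side of the sulfur is C9-S3. The computed path has C9-S3 measuring 1.84 Å at the reactant end of the path and C9-S3 measuring 2.38 Å at the transition state. The forecast of 2.38 Å for C9-S3 is exactly the calculated value and counts as a hit. The guess that C6-S3 would be the longer of the two does not hold: at the transition state it is the shorter.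

Distances tell me where the atoms stand. I also want the bonding. The charges are IAO charges and the bond orders are of Wiberg's kind, in the IAO basis, at B3LYP-D3(BJ)/def2-SVP. I start with the pair at sulfur. The bond order of C6-S3 at the transition state, 0.39, is larger than that of C9-S3, 0.31. The carbon frame comes next. The calculation has a bond order of 1.34 for C6-C1 at the transition state, a bond order of 1.40 for C2-C9 and a bond order of 1.41 for C1-C2.

Now the charges, sulfur to begin with. I find S3 with a charge of 1.93 e at the reactant end of the path, then S3 with a charge of 1.53 e at the transition state. The two methylene carbons are my next stop. The computed charges give C6 with a charge of -0.45 e at the reactant end of the path, then C6 with a charge of -0.35 e at the transition state. At the other end I read C9 with a charge of -0.44 e at the reactant end of the path, then C9 with a charge of -0.31 e at the transition state.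

How far have the breaking bonds come? C6-S3 stands at 49% of its change in bond order, and C9-S3 stands at 58% of its change in bond order. The two breaking bonds have made 54% of their change in bond order on average. The blind forecast that the transition state would be late does not hold: the transition state is central.

What remains is the energy. Energies are given in electronic energy at B3LYP-D3(BJ)/def2-TZVP//B3LYP-D3(BJ)/def2-SVP in the gas phase, unless something else is named, and a barrier is counted from the reactant at its lowest located minimum. I settle the step as a whole now. The calculation arrives at a reaction energy in electronic energy between the separate, relaxed molecules of the two sides at B3LYP-D3(BJ)/def2-TZVP//B3LYP-D3(BJ)/def2-SVP in the gas phase that comes to 12.6 kcal/mol.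

How far does a continuum medium move the climb? Going from the gas phase to the SMD (solvation model based on density) continuum model of toluene at B3LYP-D3(BJ)/def2-SVP, in electronic energy, raises the barrier, counted from the reactant at its lowest located minimum, by 1.2 kcal/mol. I try the second medium. Going from the gas phase to the SMD (solvation model based on density) continuum model of acetonitrile at B3LYP-D3(BJ)/def2-SVP, in electronic energy, raises the barrier, counted from the reactant at its lowest located minimum, by 2.1 kcal/mol.

How high is the barrier itself? In the calculation, with the saddle point and the minima on both sides kept as optimised at B3LYP-D3(BJ)/def2-SVP, the barrier in electronic energy above the reactant at its lowest located minimum in the gas phase comes to 20.3 kcal/mol at B3LYP-D3(BJ)/def2-SVP, 34.1 kcal/mol at ωB97M-V/def2-TZVP, 30.4 kcal/mol at ωB97X-D/6-311+G(d,p), 29.2 kcal/mol at ωB97X-D/def2-SVP and 26.1 kcal/mol at B3LYP-D3(BJ)/def2-TZVP. The blind forecast of 34.0 kcal/mol for the barrier in electronic energy above the reactant at its lowest located minimum at B3LYP-D3(BJ)/def2-TZVP//B3LYP-D3(BJ)/def2-SVP in the gas phase lies 7.9 kcal/mol over the calculated value.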